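`FC(F)[CH2:6][OH:7].C1C[C:5](=[O:3])C1>>FC(F)[CH:6]=[O:7].C1C[CH:5]([OH:3])C1`

`c1coc([CH2:6][OH:7])n1.C1C[C:5](=[O:3])C1>>c1coc([CH:6]=[O:7])n1.C1C[CH:5]([OH:3])C1`

Each of the two reactions drawn here, read from left to right, is an uncatalysed transfer of two hydrogens from an alcohol to a carbonyl group.

The single change between the two structures is the group on C6: the difluoromethyl member carries a difluoromethyl group there, a carbon bearing two fluorines and one hydrogen, and the oxazol-2-yl member carries an oxazole ring, a five-membered ring joined to C6 through its carbon between the ring oxygen and the ring nitrogen. Each alcohol is a primary alcohol. Its carbon C6 also bears the hydrogen H6 and the oxygen O7, and O7 bears the hydrogen H7. The changed group therefore sits directly on a reacting atom, C6, which loses its bond to H6. The partner in both reactions is cyclobutanone, a ketone with a four-membered carbon ring. Its carbonyl carbon is C5 and its carbonyl oxygen is O3. Two bonds break, H6-C6 and O7-H7, and two form, H6-C5 and H7-O3. C6-O7 rises to a double bond, and C5-O3 drops to a single bond. The products are cyclobutanol, with the former H6 on C5 and the former H7 on O3, and an aldehyde whose carbonyl carbon C6 still bears the changed group.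

The geometries come from B3LYP-D3(BJ)/def2-SVP for both kinds of energy, the harmonic frequencies from the same level; every barrier below is computed at B3LYP-D3(BJ)/def2-SVP in the gas phase; at 1.0 kcal/mol or less a gap counts as too close to call; a barrier means, for both members, the height above the separated molecules; for the free energies every molecule counts as an ideal gas at 1 atm and 298.15 K; at the saddle point the two molecules move as one: of two molecules' translation and rotation only one molecule's is left, and the free energy counts that loss where the electronic energy does not. In electronic energy the calculation gives 24.8 kcal/mol for the difluoromethyl member and 23.5 kcal/mol for the oxazol-2-yl member, a gap of 1.3 kcal/mol with the oxazol-2-yl member as the lower. For the difluoromethyl member the barrier in free energy is 35.8 kcal/mol, for the oxazol-2-yl member it is 34.5 kcal/mol; the gap is 1.3 kcal/mol, and the lower barrier is the oxazol-2-yl member's. The difluoromethyl member's barrier moves by +11.0 kcal/mol from electronic energy to free energy, the oxazol-2-yl member's by +11.0 kcal/mol: taken as the oxazol-2-yl member's barrier less the difluoromethyl member's, the gap is -1.3 kcal/mol before the change and after, the same to the tenth. For the 251 pairs counted in this class, which 227 reactions make up, the sizes of the moves have these medians: 9.8 kcal/mol for a barrier, 0.5 kcal/mol for a gap; for eight of ten gaps the move is 0.9 kcal/mol or less; among the 135 pairs with a called gap in electronic energy the order is the same in free energy for 109, the other way round for none and too close to call for 26; this pair is one of those counted. As for a further pair of this class, the gap in free energy is usually found within 0.9 kcal/mol of the gap in electronic energy; a single barrier is another matter: its median move, 9.8 kcal/mol, is at least twice the gap's, 0.5 kcal/mol; how true the harmonic treatment is lies outside these numbers. With 0.0 kcal/mol, the move of this pair's gap lies within the allowance of 0.9 kcal/mol; the order of the two holds, with the oxazol-2-yl member the lower in electronic energy as in free energy.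

How often such an estimate holds was counted on some computed cases of the class; for further cases it may hold less often.

Outside that comparison, on the same geometries, the more reliable ωB97M-V/def2-TZVP gives electronic barriers of 34.6 kcal/mol for the difluoromethyl member and 33.1 kcal/mol for the oxazol-2-yl member.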